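Which bonds have to be made and broken in this step, and what sits at the reacting atoms?

Across `C[S@@H+:7][Si-:1](C1CC1)C1CC1>>C[S:7][SiH:1](C1CC1)C1CC1`, the bond to be made is Si1-H7 and the bond to be broken is S7-H7. As drawn, from left to right, this step is a shift of a hydrogen from sulfur to silicon in the Lewis adduct of a silylene with a single thiol molecule, the second half of the insertion into the S-H bond, computed in the gas phase.

In the reactant, S7 carries three partners, a methyl group, H7 and Si1, and it bears the formal positive charge. Si1 bears the formal negative charge and has three bonds: one to S7 and one to each of two cyclopropyl groups, each a three-membered carbon ring joined to silicon through one ring carbon. In the product, the former H7 stands on Si1, which has four bonds, and S7 has two, to the methyl group and to Si1. The product carries no formal charges as drawn.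

A solvent model enters by single points alone, on the geometries optimised in the gas phase; every barrier is taken from the reactant at its lowest located minimum; the level is B3LYP-D3(BJ)/def2-SVP throughout, and the kind of energy is electronic. This step's barrier is 12.1 kcal/mol in the gas phase and 14.9 kcal/mol in a conductor-like polarizable continuum model of acetonitrile, a shift of +2.8 kcal/mol with the change of medium. Taking the 141 counted steps of the class together, the same change of medium shifts the barrier by +3.7 kcal/mol in the median, and by +2.8 kcal/mol to +4.6 kcal/mol in eight of ten; this step is one of the counted; it lies at the lower edge of that span. Where a further step of this class comes in, its barrier in the gas phase plus 3.7 kcal/mol stands for the one in the conductor-like model of acetonitrile, in most cases within 0.9 kcal/mol (so far does the span reach from its median); the margin takes up the spread of the shift: how near a continuum model comes to a real solvent is another matter. For the step at hand, 12.1 kcal/mol plus 3.7 kcal/mol gives 15.8 kcal/mol; in the conductor-like model of acetonitrile the calculation finds 14.9 kcal/mol, so that 0.9 kcal/mol lies between the two, inside the margin; the barrier in the gas phase, left as it is, lies 2.8 kcal/mol from the value computed in the conductor-like model of acetonitrile.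

How often such an estimate holds was counted on some computed cases of the class; for further cases it may hold less often.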